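`[H]/N=C(/C)[CH2:7][N+:8]#[C-:5]`

You start at a methylene carbon, C7: on one side it carries an imine carbon, on the other the isocyanide group, and the whole reaction reads `[H]/N=C(/C)[CH2:7][N+:8]#[C-:5]>>[H]/N=C(/C)[CH2:7][C:5]#[N:8]`. What changes in this step is this: a carbon-carbon bond forms and a carbon-nitrogen bond breaks; the class of this step holds steps that start from one molecule, taken from a public data set and computed anew, that share one pattern of such changes with it. For the class it counts which bonds change and which of them share an atom, nothing else in the molecule; no member has more than 10 non-hydrogen atoms. What do you see at the reacting atoms? C7 has two hydrogens and the imine carbon, which in turn bears a methyl group and a double bond to a nitrogen with one hydrogen. Now read the group on C7 from the inside out. N8 is the inner atom of the isocyanide group: it is bonded to C7, it has a triple bond to C5, and it carries the formal plus charge. C5 is the terminal atom, with the formal minus charge and no further neighbour. How many atoms take part? Three: C7, N8 and C5, all in the one molecule. Which bonds change? Two, both at C7: C7-N8 breaks and C7-C5 forms. The product carries a cyano group on C7. New in it is the bond C7-C5; C5 now bears C7 and N8, N8 is the terminal atom, and both formal charges are gone. In this class one molecule passes through the saddle point; level, geometries and harmonic frequencies: B3LYP-D3(BJ)/def2-SVP, gas phase; both barriers count from the minimum at the reactant end of the path. The zero-point energy is the vibrational energy left at absolute zero; the saddle point's share less the starting point's is added to the electronic barrier. This step's barrier is 42.6 kcal/mol in electronic energy and 40.8 kcal/mol with zero-point energy: a correction of -1.8 kcal/mol. 135 steps of the class are counted: their median correction is -1.7 kcal/mol, and four of five run from -2.8 kcal/mol to -1.0 kcal/mol; this step's correction lies inside that range. An estimate for a further step of the class: its electronic barrier with 1.7 kcal/mol taken off, give or take 1.1 kcal/mol; at least four counted steps in five bear that out. Here: 42.6 kcal/mol less 1.7 kcal/mol leaves 40.9 kcal/mol, against 40.8 kcal/mol computed: 0.1 kcal/mol apart, inside the margin.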